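`O=[S:1]1(=O)[CH2:3][C:5](C(F)F)=[CH:6][C@H:8]1c1ccccc1`

Groups at the reacting atoms: C8 carries a phenyl ring and one hydrogen, C3 is a methylene, S1 carries two doubly bonded oxygens, and C5, next to C3, bears a difluoromethyl group. The step as drawn: `O=[S:1]1(=O)[CH2:3][C:5](C(F)F)=[CH:6][C@H:8]1c1ccccc1>>O=[S:1]=O.FC(F)[C:5](=[CH2:3])/[CH:6]=[CH:8]\c1ccccc1`. As drawn, from left to right, this step is a cheletropic loss of sulfur dioxide from a 3-sulfolene to a diene.

Left side, one molecule: a five-membered ring of S1, C3, C5, C6 and C8, a cyclic sulfone with C5-C6 as its one carbon-carbon double bond. C6 carries one hydrogen. C8 is a stereocentre as drawn.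

Right side, two molecules. One is sulfur dioxide, made up of S1 and its two oxygens, with no carbon attached. The other is an open-chain diene: the methylene end C3, then C5 with the difluoromethyl group, then C6, then C8 with the phenyl ring.

Two bonds break, C3-S1 and C8-S1. C3-C5 rises to a double bond, and C6-C8 rises to a double bond. C5-C6 drops to a single bond, and it now links the two double bonds of the diene. C8 is no longer a stereocentre on the product side, where it has just three neighbours: C6, the phenyl ring and its hydrogen. The new C6-C8 double bond is drawn cis, with C5 and the phenyl ring on the same side of it.

One set of geometries, optimised at B3LYP-D3(BJ)/def2-SVP, serves both levels; each reaction energy is taken between the separate, relaxed molecules of the two sides; the energies are electronic, in the gas phase. This step's reaction energy reads 2.8 kcal/mol at B3LYP/def2-SVP and 10.3 kcal/mol at B3LYP-D3(BJ)/def2-SVP: a shift of +7.5 kcal/mol. In this class, with 493 steps counted, the median shift is +7.6 kcal/mol, with eight of ten between +6.3 kcal/mol and +10.1 kcal/mol; among those counted, this step lies inside that span. As to a further step of the class, add 7.6 kcal/mol to its reaction energy at B3LYP/def2-SVP to estimate the one at B3LYP-D3(BJ)/def2-SVP, usually to within 2.5 kcal/mol (how far the span above reaches from its median); that margin is on the change of level alone. This step by the rule: 2.8 kcal/mol plus 7.6 kcal/mol comes to 10.4 kcal/mol, where B3LYP-D3(BJ)/def2-SVP gives 10.3 kcal/mol, a gap of 0.1 kcal/mol, inside the margin.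

How often such an estimate holds was counted on some computed cases of the class; for further cases it may hold less often.

On the same geometries the more reliable ωB97M-V/def2-TZVP gives this step a reaction energy of +18.5 kcal/mol.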